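For the step `CO[B:4](OC)[CH2:7][CH:2]=[CH2:6].c1coc([CH:1]=[O:5])n1>>CO[B:4](OC)[O:5][C@@H:1](c1ncco1)[CH2:6][CH:2]=[CH2:7]`, which bonds change between the labelled atoms, and what barrier does the calculation give for it?

Boron atom B4 bears two methoxy groups, each through its oxygen, and the allyl chain through the methylene carbon C7. C7 is joined to C2, which bears one hydrogen and a double bond to the terminal methylene carbon C6. The chain carries no further substituent. In the other molecule, the aldehyde carbon C1 bears one hydrogen, a double bond to O5 and an oxazole ring, attached through the ring carbon that stands between the ring oxygen and the ring nitrogen.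

As drawn, from left to right, this step is an allylboration of an aldehyde.

Two bonds form and one breaks. The new C6-C1 bond joins the terminal carbon of the chain to the aldehyde carbon. The new B4-O5 bond joins boron to the aldehyde oxygen. C7-B4 breaks, so the chain leaves boron at the end opposite to the one that bonds to C1. Within the chain, C2-C7 rises to a double bond and C6-C2 drops to a single bond. O5-C1 drops to a single bond. At the saddle point the reacting atoms B4, O5, C1, C6, C2 and C7 form a ring of six atoms, in the shape of a boat.

In the product, C1 is a stereocentre that bears hydrogen, the oxazole ring, O5 and C6. Boron bears three oxygen atoms, and the chain ends in a terminal methylene group at C7.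

The geometries come from B3LYP-D3(BJ)/def2-SVP; the barriers, electronic energies in the gas phase, count from the separated molecules. From B3LYP/def2-SVP to B3LYP-D3(BJ)/def2-SVP this step's barrier goes from 11.5 kcal/mol to 3.2 kcal/mol: by -8.3 kcal/mol. The 70 steps of its class computed alike show -9.2 kcal/mol in the median for that change, eight of ten between -10.1 kcal/mol and -7.9 kcal/mol: this step lies inside that span. The barrier at B3LYP/def2-SVP with the class's median added came within 1.3 kcal/mol of the barrier at B3LYP-D3(BJ)/def2-SVP in eight of ten or more of these steps: allow for as much on a next step of the class. On this step itself 11.5 kcal/mol with the median added gives 2.3 kcal/mol, 0.9 kcal/mol from the 3.2 kcal/mol at B3LYP-D3(BJ)/def2-SVP: within that allowance; with nothing added the two barriers lie 8.3 kcal/mol apart; this step is itself among the 70 steps counted. B3LYP-D3(BJ)/def2-SVP puts this step's barrier too low: on the same geometries ωB97M-V/def2-TZVP gives 10.9 kcal/mol.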